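`CCC[C:7]1=[CH:10][CH:1]=[C:13](C)[CH2:3][CH2:6]1.[CH:11]#[CH:12]`

Two bonds have to be made, H3-C11 and H6-C12, and two have to be broken, H3-C3 and C6-H6, in the reaction drawn as `CCC[C:7]1=[CH:10][CH:1]=[C:13](C)[CH2:3][CH2:6]1.[CH:11]#[CH:12]>>CCC[c:7]1[cH:10][cH:1][c:13](C)[cH:3][cH:6]1.[CH2:11]=[CH2:12]`. As drawn, from left to right, this step is a transfer of two hydrogens from a cyclohexadiene to an alkyne, drawn as one step. The ring molecule `CCC[C:7]1=[CH:10][CH:1]=[C:13](C)[CH2:3][CH2:6]1` is a six-membered carbocycle that carries a propyl group on C7 and a methyl group on C13. Its two double bonds, C7-C10 and C1-C13, are joined through the single bond C10-C1. The remaining two ring atoms, C3 and C6, are neighbouring methylene carbons: C3 bears H3 and a second hydrogen and is bonded to C13, and C6 bears H6 and a second hydrogen and is bonded to C7. The partner `[CH:11]#[CH:12]` is ethyne, whose carbons C11 and C12 are joined by a triple bond and each bear one hydrogen. The two departing hydrogens stand on adjacent ring atoms, and the two carbons that receive them are bonded to each other. The product `[CH2:11]=[CH2:12]` is ethene: C11-C12 is now a double bond, and C11 and C12 each bear two hydrogens. The ring product `CCC[c:7]1[cH:10][cH:1][c:13](C)[cH:3][cH:6]1` holds a new benzene ring made of C7, C10, C1, C13, C3 and C6, in which C3 and C6 each bear one hydrogen. Harmonic frequencies, geometries and energies all come from B3LYP-D3(BJ)/def2-SVP; ideal gases, 1 atm each, 298.15 K; both barriers are heights above the separated molecules; throughout this class two molecules meet at the saddle point. A Gibbs free energy of activation adds to the electronic barrier the changes in zero-point energy, thermal enthalpy and, times minus the temperature, entropy. For this step the calculation gives 23.0 kcal/mol in electronic energy and 29.7 kcal/mol in free energy: its correction is +6.7 kcal/mol. At the saddle point the two partners travel and tumble as one body; the free motion that is lost shows in the entropy term, +10.3 kcal/mol by itself. Four in five of 46 counted steps of the class show a correction from +7.1 kcal/mol to +9.1 kcal/mol, median +7.6 kcal/mol; this step's correction lies under that range. On a further step of the class add 7.6 kcal/mol to the electronic barrier and keep a margin of 1.5 kcal/mol: that held in at least four of five counted steps. Applied here the rule yields 30.6 kcal/mol, the calculation 29.7 kcal/mol; that leaves 0.9 kcal/mol, which is inside the margin; the margin is the greater distance from the median to an end of the range, so a step past the end nearer the median may still fall inside it. This step's electronic barrier is better taken from ωB97M-V/def2-TZVP, which on the same geometries gives 33.7 kcal/mol.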